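What sits on the reacting atoms? The drawing answers first: `c1ccc([C:7]2=[CH:3]C[CH:4]=[CH:2]2)cc1.FC[CH:6]=[O:1]>>FC[C@@H:6]1[C@H:3]2C[C@H:4]([CH:2]=[C:7]2c2ccccc2)[O:1]1`. The phenyl ring stands on C7, next to C3, and the fluoromethyl group stands on C6, the carbon of the aldehyde. C3 and C4 are the two ends of the diene in the five-membered ring, with a methylene between them. Two bonds must form, C3-C6 and C4-O1. C7-C2 rises to a double bond, while C3-C7, C2-C4 and C6-O1 each drop to a single bond.

As drawn, from left to right, this step is a hetero-Diels-Alder reaction of a diene with a heterodienophile.

What the drawing leaves open is the cost. The forecaster reasoned that the fluoromethyl group would make the aldehyde a better electrophile. It reasoned that the phenyl group would extend the conjugation of the diene and raise its reactivity. Both should nudge the barrier down from that of an unactivated carbonyl. For the overall energy, the forecaster reasoned that two pi bonds would become two sigma bonds, one of them a strong carbon-oxygen bond. It reasoned that the strong carbonyl pi bond and the bicyclic skeleton would take back part of that gain.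

Any number needs its terms stated first: energies are given in electronic energy at ωB97M-V/def2-TZVP//B3LYP-D3(BJ)/def2-SVP in the gas phase and a barrier is counted from the separated molecules, unless something else is named.

How high is the saddle point? The calculation gives a barrier of 14.1 kcal/mol at ωB97M-V/def2-TZVP//B3LYP-D3(BJ)/def2-SVP in the gas phase, in electronic energy, above the separated molecules. As for the height, the blind forecast of 21.0 kcal/mol for the barrier in electronic energy above the separated molecules at ωB97M-V/def2-TZVP//B3LYP-D3(BJ)/def2-SVP in the gas phase was 6.9 kcal/mol too high.

Can a bare electronic energy be trusted alone? The vibrations have to be asked next, and their first answer is a barrier of 16.9 kcal/mol at ωB97M-V/def2-TZVP//B3LYP-D3(BJ)/def2-SVP in the gas phase, in electronic energy with zero-point energy, above the separated molecules. Then comes a barrier of 15.8 kcal/mol at ωB97M-V/def2-TZVP//B3LYP-D3(BJ)/def2-SVP in the gas phase, in enthalpy, above the separated molecules. Free energy brings a barrier of 30.8 kcal/mol at ωB97M-V/def2-TZVP//B3LYP-D3(BJ)/def2-SVP in the gas phase, in free energy (harmonic, 1 atm), above the separated molecules.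

Is a harmonic count safe for soft vibrations? The treatment of low modes after Grimme gives each vibration an entropy between that of a harmonic oscillator and that of a free rotor, closer to the rotor the softer the vibration, while zero-point energy and enthalpy stay harmonic. That treatment gives a barrier of 31.0 kcal/mol at ωB97M-V/def2-TZVP//B3LYP-D3(BJ)/def2-SVP in the gas phase, in free energy (low modes after Grimme, 1 atm), above the separated molecules.

The standard state remains to be chosen. The harmonic treatment then has a barrier of 28.9 kcal/mol at ωB97M-V/def2-TZVP//B3LYP-D3(BJ)/def2-SVP in the gas phase, in free energy (harmonic, 1 M), above the separated molecules. The treatment of low modes has a barrier of 29.1 kcal/mol at ωB97M-V/def2-TZVP//B3LYP-D3(BJ)/def2-SVP in the gas phase, in free energy (low modes after Grimme, 1 M), above the separated molecules.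

Where else can the count start? The minimum at the reactant end of the path gives a barrier of 20.3 kcal/mol at ωB97M-V/def2-TZVP//B3LYP-D3(BJ)/def2-SVP in the gas phase, in electronic energy, above the complex of the two partners. The same zero carries a barrier of 24.0 kcal/mol at ωB97M-V/def2-TZVP//B3LYP-D3(BJ)/def2-SVP in the gas phase, in free energy (low modes after Grimme, 1 M), above the complex of the two partners.

And where does the step lead? The two sides differ by a reaction energy of -17.6 kcal/mol at ωB97M-V/def2-TZVP//B3LYP-D3(BJ)/def2-SVP in the gas phase, in electronic energy, between the separate, relaxed molecules of the two sides. The blind forecast of -17.0 kcal/mol for the reaction energy in electronic energy between the separate, relaxed molecules of the two sides at ωB97M-V/def2-TZVP//B3LYP-D3(BJ)/def2-SVP in the gas phase was 0.6 kcal/mol too high, which counts as a hit. The path has a reaction energy of -11.4 kcal/mol at ωB97M-V/def2-TZVP//B3LYP-D3(BJ)/def2-SVP in the gas phase, in electronic energy, between the minima at the two ends of the path. The same path shows a reaction energy of -8.3 kcal/mol at B3LYP-D3(BJ)/def2-SVP in the gas phase, in electronic energy, between the minima at the two ends of the path.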